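`CCC[C:8](=[CH2:7])[CH2:2][O:4][C:3](OC)=[CH2:6]`

The forecaster pictured a single reorganisation of the six-atom chain from C6 through C3, O4, C2 and C8 to C7. The structures themselves set the frame. The reactant `CCC[C:8](=[CH2:7])[CH2:2][O:4][C:3](OC)=[CH2:6]` carries a methoxy group on C3 and a propyl group on C8, and the product is `CCC[C:8]([CH2:7][CH2:6][C:3](OC)=[O:4])=[CH2:2]`. The bond C6-C7 forms and the bond O4-C2 breaks. In the drawn structures C3-O4 rises to a double bond and C2-C8 rises to a double bond, while C6-C3 drops to a single bond and C8-C7 drops to a single bond. The reacting atoms form a ring of six atoms at the saddle point, in a chair shape.

The forecaster reasoned that the methoxy group on C3 would count for the most. It reasoned that a lone pair of this group could support the carbonyl character developing at C3 as the carbon-oxygen bond weakens. The barrier was therefore expected to lie below that of an allyl vinyl ether without such a group. The forecaster thought that the propyl group on C8 would change the matter only slightly. The breaking of the carbon-oxygen bond was expected to be assisted, whereas the forecaster assumed that the joining of the two carbon termini would receive no particular help. From this the forecaster inferred a stretched breaking bond and a forming contact still somewhat wider than it. The replacement of a carbon-carbon double bond by a carbonyl group should release much energy, and the forecaster argued that this would pull the saddle point toward the reactant side. The forecaster judged that both bonds would still have to stretch considerably, and it concluded that the transition state would be central.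

The geometry comes first. The breaking bond starts from an O4-C2 distance of 1.44 Å at the reactant end of the path, and the optimised saddle point has an O4-C2 distance of 1.86 Å at the transition state. For this bond, the forecast of 1.98 Å for O4-C2 came out 0.12 Å too long, which counts as a hit. The new carbon-carbon contact appears at the same saddle point with a C6-C7 distance of 2.46 Å, on its way to a C6-C7 distance of 1.54 Å at the product end of the path. The blind forecast of 2.28 Å for C6-C7 at the transition state came out 0.18 Å too short.

The question of height needs a convention: energies are given in enthalpy at ωB97M-V/def2-TZVP//B3LYP-D3(BJ)/def2-SVP in the gas phase, unless something else is named, and a barrier is counted from the reactant at its lowest located minimum. On that footing the computed climb is a 23.7 kcal/mol barrier in enthalpy above the reactant at its lowest located minimum at ωB97M-V/def2-TZVP//B3LYP-D3(BJ)/def2-SVP in the gas phase. Regarding the height, the blind forecast of 24.0 kcal/mol for the barrier in enthalpy above the reactant at its lowest located minimum at ωB97M-V/def2-TZVP//B3LYP-D3(BJ)/def2-SVP in the gas phase came out 0.3 kcal/mol too high, which counts as a hit.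

What remains is how far the electronic reorganisation has come at the saddle point. Throughout, bond orders are Wiberg bond orders in the IAO basis and charges are IAO charges, at B3LYP-D3(BJ)/def2-SVP. In these terms O4-C2 has covered 47% of the way to its product bond order at the transition state, and C6-C7 has covered 26% of the way to its product bond order. Over the pair, the two forming and breaking bonds have made 37% of their change in bond order on average. On the position along the path, the blind forecast that the transition state would be central does not hold: this is an early transition state.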